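`C[S:1]Cc1ccco1.C[S+:4](C)[CH3:9]`

At the board today we have one bond to make, S1-C9, and one bond to break, C9-S4, and the whole reaction goes up as `C[S:1]Cc1ccco1.C[S+:4](C)[CH3:9]>>C[S@@+:1](Cc1ccco1)[CH3:9].C[S:4]C`. The step drawn here, read from left to right, is a bimolecular transfer of an alkyl group from an onium salt to a sulfide.

Let us read the left-hand side slowly. The sulfide `C[S:1]Cc1ccco1` carries two groups on S1: a methyl group and a methylene group that links it to a five-membered furan ring. That methylene group sits on the ring carbon next to the ring oxygen, and nothing in the ring appears among the bonds that change. S1 has no formal charge here. The partner `C[S+:4](C)[CH3:9]` has three methyl groups on S4 and bears a positive formal charge on that sulfur. C9 is one of those three methyl carbons.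

Now the right-hand side. In `C[S+:1]([CH3:9])Cc1ccco1` S1 holds three carbon groups and the positive formal charge, and in `C[S:4]C` S4 holds two methyl groups and no charge. Let us count the carbon neighbours of each sulfur: S4 has three on the left and two on the right, S1 has two on the left and three on the right. So the positive formal charge passes from S4 to S1 as drawn, and C9 is the carbon handed from one sulfur to the other.

The drawing leaves open the height of the barrier and the place of the transition state, and we now take those to the calculation. We fix our terms: the setting, unless another is named: electronic energy, B3LYP-D3(BJ)/ma-def2-SVP (with p functions on hydrogen), a conductor-like polarizable continuum model of acetonitrile, with a barrier measured from the complex of the two partners; the geometries were optimised in that medium too. Bond orders are Wiberg bond orders in the IAO basis and charges are IAO charges. The path has a single stage.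

We take the two changing bonds at C9, S1-C9 and C9-S4, and walk along the path from the reactant end. 22% of the way along the stretch of the path in which the bonds change, the electronic energy at B3LYP-D3(BJ)/ma-def2-SVP (with p functions on hydrogen) in a conductor-like polarizable continuum model of acetonitrile lies 16.7 kcal/mol above the complex of the two partners; S1-C9 measures 2.64 Å (bond order 0.15), C9-S4 measures 2.10 Å (0.78).

Where does the transition state lie? The transition state comes at 52% of the stretch of the path in which the bonds change. How far have the bond changes come there? Judged by how far the bond changes have come at the transition state, 52% on average (under 40% early, over 60% late), the transition state is central; the per cent of the stretch says where it lies on the way, which is another measure. How high is the barrier? The calculation gives a barrier of 24.5 kcal/mol at B3LYP-D3(BJ)/ma-def2-SVP (with p functions on hydrogen) in a conductor-like polarizable continuum model of acetonitrile, in electronic energy, above the complex of the two partners. Beside it we set a barrier of 30.5 kcal/mol at ωB97M-V/def2-TZVP//B3LYP-D3(BJ)/ma-def2-SVP (with p functions on hydrogen) in a conductor-like polarizable continuum model of acetonitrile, in electronic energy, above the complex of the two partners.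

Our eyes go back to S1-C9 and C9-S4, now on the product side of the transition state. 98% of the way along the stretch of the path in which the bonds change, the electronic energy at B3LYP-D3(BJ)/ma-def2-SVP (with p functions on hydrogen) in a conductor-like polarizable continuum model of acetonitrile lies 10.3 kcal/mol above the complex of the two partners; S1-C9 measures 1.89 Å (bond order 0.93), C9-S4 measures 2.84 Å (0.05). The path goes on beyond the point at 98% of that stretch: the energy there is still 8.4 kcal/mol above the minimum at the product end of the path. The calculation gives a 1.9 kcal/mol reaction energy at B3LYP-D3(BJ)/ma-def2-SVP (with p functions on hydrogen) in a conductor-like polarizable continuum model of acetonitrile, in electronic energy, between the minima at the two ends of the path.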